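The forecaster's first thought, on seeing `C[C@](O)(OO)C(O)O` next to `CC(O)(O)[C@@H](O)OO`, is that two oxygen substituents should simply trade places across a carbon-carbon bond. Let us put the labelled reaction on the board so we can all point at it: `C[C@:3](O)([O:4]O)[CH:9](O)[OH:8]>>C[C:3](O)([OH:8])[C@@H:9](O)[O:4]O`. We read off what is drawn. C3 carries a methyl group, a hydroxyl group and the hydroperoxy group, attached through O4. C9 carries a hydrogen and two hydroxyl groups, one of them O8. In the product the hydroperoxy group stands on C9 and C3 has two hydroxyl groups. Two bonds break, C3-O4 and C9-O8. Two bonds form, C3-O8 and C9-O4. No bond to hydrogen changes and the carbon skeleton stays as it is. The reacting atoms C3, C9, O4 and O8 form a ring of four atoms at the transition state.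

Now the reasoning from the structures alone. The forecaster reasoned that an exchange of two sigma bonds on neighbouring carbons through so small a ring is unfavourable in orbital terms, so it expected a very costly climb. It thought that the further oxygen substituents on both carbons could steady any positive charge that builds up, and that this should take something off the cost. The forecaster judged the hydroperoxy oxygen to be the weaker-bound of the two leaving groups, which in the forecaster's view should also help. Still, it expected both carbon-oxygen bonds to be largely broken while the new ones would be only partly made. The forecaster argued that reactant and product differ only in which carbon bears the peroxide, so it expected next to no driving force. From that it inferred that the transition state should be central, with the two breaking bonds expected to be stretched by comparable amounts.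

We turn to the calculation and begin with the geometry, taking the hydroperoxy side of the ring. The path starts with C3-O4 measuring 1.46 Å at the reactant end of the path. The optimised saddle point has C3-O4 measuring 2.37 Å at the transition state. For this bond, the forecast of 1.95 Å for C3-O4 was 0.42 Å too short.

Next we look at the hydroxyl side, where the starting minimum has C9-O8 measuring 1.39 Å at the reactant end of the path. In the four-membered ring we find C9-O8 measuring 1.76 Å at the transition state. The forecast of 1.97 Å for C9-O8 was 0.21 Å too long. Setting the two breaking bonds side by side, C3-O4 at the transition state, 2.37 Å, is longer than C9-O8, 1.76 Å. The forming pair completes the ring, and there C9-O4 at the transition state, 2.20 Å, is longer than C3-O8, 1.87 Å.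

What does this cost? A word on conventions before we write an energy on the board: energies are given in electronic energy at ωB97M-V/def2-TZVP//B3LYP-D3(BJ)/def2-SVP in the gas phase, unless something else is named, and a barrier is counted from the minimum at the reactant end of the path. The computed climb comes out as a barrier of 68.6 kcal/mol in electronic energy above the minimum at the reactant end of the path at ωB97M-V/def2-TZVP//B3LYP-D3(BJ)/def2-SVP in the gas phase. On the height of that climb, the blind forecast of 52.0 kcal/mol for the barrier in electronic energy above the minimum at the reactant end of the path at ωB97M-V/def2-TZVP//B3LYP-D3(BJ)/def2-SVP in the gas phase was 16.6 kcal/mol too low. Between the two ends, the calculation gives a reaction energy of -1.3 kcal/mol in electronic energy between the minima at the two ends of the path at ωB97M-V/def2-TZVP//B3LYP-D3(BJ)/def2-SVP in the gas phase.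

How far has each bond come at the top? For that we need one more convention: the bond orders are of Wiberg's kind, in the IAO basis and the charges are IAO charges, at B3LYP-D3(BJ)/def2-SVP. Of the breaking bonds, C3-O4 has covered 92% of the way to its product bond order at the transition state, while C9-O8 has covered 52% of the way to its product bond order. Of the forming bonds, C3-O8 has covered 40% of the way to its product bond order, and C9-O4 has covered 20% of the way to its product bond order. The oxygen that leaves C3 carries -0.25 e on O4 at the reactant end of the path and -0.55 e on O4 at the transition state. Over the whole ring, on average the four forming and breaking bonds stand at 51% of their change in bond order. That brings us to where the saddle point stands on the path: the blind forecast that the transition state would be central holds: the transition state is central.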